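Bonds to make and break, read off `CC(C)(C)[C:2]#[N+:4][N-:1]C.[CH:3]#[CH:5]>>CC(C)(C)[c:2]1[n:4][n:1](C)[cH:5][cH:3]1`: C2-C3 and N1-C5 form, and none breaks. As drawn, from left to right, this step is a 1,3-dipolar cycloaddition of a nitrile imine to an alkyne. The nitrile imine is `CC(C)(C)[C:2]#[N+:4][N-:1]C`, a chain of C2, N4 and N1 with C2-N4 drawn as a triple bond. Formal charges: plus on N4, minus on N1. C2 carries a tert-butyl group, N1 carries a methyl group, and N4 has no substituent. The alkyne is `[CH:3]#[CH:5]`, plain acetylene, with C3-C5 as its triple bond and one hydrogen on each of C3 and C5. C2-C3 joins the carbon end of the chain to one alkyne carbon, and N1-C5 joins the nitrogen end to the other. The product is `CC(C)(C)[c:2]1[n:4][n:1](C)[cH:5][cH:3]1`, a pyrazole: a five-membered ring running C2, N4, N1, C5, C3 and back to C2, with no formal charge on N4 or N1. C2-N4 and C3-C5 are both ring bonds in this drawing. Barriers are told in electronic energy, at B3LYP-D3(BJ)/def2-SVP; as its zero a barrier has the separated molecules; nothing was optimised in a solvent model: the gas-phase geometries are kept, and the energy in such a model is computed on them as they are. The barrier of this step is 3.0 kcal/mol in the gas phase, 4.6 kcal/mol in a conductor-like polarizable continuum model of acetonitrile, a shift of +1.6 kcal/mol with the change of medium. Across the 341 steps counted in this class, the barrier shifts by a median of +2.1 kcal/mol, in eight of ten steps by +1.3 kcal/mol to +3.1 kcal/mol; this step belongs to those counted and lies within that span. Should a further step of the class come up, add 2.1 kcal/mol to the value in the gas phase, and the result estimates that step's barrier in the conductor-like model of acetonitrile, the margin being 1.0 kcal/mol, the farthest that the span runs from its median; the margin takes up the spread of the shift: how near a continuum model comes to a real solvent is another matter. On the present step 3.0 kcal/mol plus 2.1 kcal/mol comes out at 5.1 kcal/mol, while the conductor-like model of acetonitrile gives 4.6 kcal/mol, so that 0.5 kcal/mol lies between the two, inside the margin; with nothing added the gap would be 1.6 kcal/mol.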